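`CC[C@H:1](COC)[C:7](=O)[N:9]=[N+:5]=[N-:3]`

To see the bonds that have to be made and broken around C1, C7, N9 and N5, you start from the step as drawn: `CC[C@H:1](COC)[C:7](=O)[N:9]=[N+:5]=[N-:3]>>CC[C@H:1](COC)[N:9]=[C:7]=O.[N:5]#[N:3]`. The step drawn here, read from left to right, is a Curtius rearrangement.

What do you have on the left? One molecule, `CC[C@H:1](COC)[C:7](=O)[N:9]=[N+:5]=[N-:3]`, an acyl azide. Take C1 as your anchor: it is a stereocentre bearing a hydrogen, an ethyl group, a methoxymethyl group and the carbonyl carbon C7. C7 carries its oxygen through a double bond and is joined by a single bond to N9. From N9 runs the azide chain: N9 is double-bonded to N5, which has the formal positive charge, and N5 is double-bonded to N3, which has the formal negative charge.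

What has to change? One bond forms, C1-N9, and two break, C1-C7 and N9-N5. Two further bonds change their order: C7-N9 rises to a double bond, and N5-N3, double in the reactant, is triple in the product. Notice that C1 swaps one partner only: its hydrogen, ethyl group and methoxymethyl group stay on it, and the drawing gives it the same arrangement on both sides, with N9 standing where C7 stood.

What is new on the right? Two molecules and no formal charge: the isocyanate `CC[C@H:1](COC)[N:9]=[C:7]=O`, whose N9 now bears C1 and whose C7 bears two double bonds, and dinitrogen, `[N:5]#[N:3]`, made of N5 and N3 alone.

Electronic energies in the gas phase, barriers from the reactant at its lowest located minimum; both levels on geometries from B3LYP-D3(BJ)/def2-SVP. Between B3LYP-D3(BJ)/def2-SVP and ωB97M-V/def2-TZVP this step's barrier moves by -7.2 kcal/mol: from 34.7 kcal/mol to 27.5 kcal/mol. Its class, 203 steps computed alike, has a median of -8.0 kcal/mol for that change, with eight of ten from -9.1 kcal/mol to -7.2 kcal/mol: this step lies at the upper edge of that span. The barrier at B3LYP-D3(BJ)/def2-SVP with the class's median added came within 1.1 kcal/mol of the barrier at ωB97M-V/def2-TZVP in eight of ten or more of these steps: allow for as much on a next step of the class. On this step itself 34.7 kcal/mol with the median added gives 26.7 kcal/mol, 0.8 kcal/mol from the 27.5 kcal/mol at ωB97M-V/def2-TZVP: within that allowance.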